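The first thought on seeing `C1CC[C@H]2[C@@H](C1)N([CH2:1][C@:3]([O:8][C:7](=[O:5])C)(O2)c1ccc(cc1)-c1nc2ccccc2s1)C>>[C:7](=[O:8])(C)[OH:5].C1C[C@H]2N(C)[CH:1]=[C:3](O[C@H]2CC1)c1ccc(cc1)-c1sc2ccccc2n1` goes to the acetate group. Read left to right, the step is a loss of acetic acid from an acetate. C3 bears the ring oxygen, an aryl group carrying a benzothiazole, and O8 of the acetate, while its neighbour C1 bears H1 and the ring nitrogen. As drawn, O5-H1 forms, O8-C3 and C1-H1 break, C7-O8 rises to a double bond, C7-O5 turns into a single bond and C3-C1 becomes double.

The forecaster judged C3 to be a special centre for an acetate. It reasoned that the lone pair of the ring oxygen could stabilise developing positive charge as an oxocarbenium ion. It also expected benzylic delocalisation from the aryl group conjugated to the benzothiazole. The forecaster concluded that the acyloxy group should be a good leaving group on an acetal-like carbon. The forecaster pictured a strongly asynchronous transition state with carbon-oxygen cleavage well in front of proton transfer. That transition state should resemble an ion pair of an acetate and a stabilised cation. The forecaster thought the ring nitrogen beside C1 could give some further help and stabilise the forming alkene. The forecaster argued that a simple alkyl acetate would need a far greater barrier than this one. In the gas phase full charge separation should be limited, so the barrier should not collapse to very low values. With ionisation that advanced, O8-C3 should be greatly stretched at the transition state. The acetate should then be quite basic, and the forecaster expected the proton to be in flight past the midpoint towards O5.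

Behind energies and structures stands OrbMol v2, which is a neural network potential. The potential approximates ωB97M-V in def2-TZVPD. A small network taught on like steps at the potential's target DFT level adjusted the electronic energies and left the geometries unchanged. Barriers start from the starting minimum, as gas-phase free energy (1 atm, 298 K, low modes treated after Grimme). For the climb itself the computation finds a barrier that comes to 27.2 kcal/mol. The blind guess of 28.0 kcal/mol for the barrier was 0.8 kcal/mol too high. The step carries a -4.3 kcal/mol reaction energy from the first minimum to the last, the products staying together as one complex. One starting conformer lies behind the barrier.

The geometry of the saddle point comes next. The bond orders are of Wiberg's kind, by GFN2-xTB. For the bond that gives up H1, the computed structures have C1-H1 of length 1.09 Å at the reactant end and C1-H1 at 1.21 Å in the transition state. The same structure shows a bond order of 0.61 for C1-H1 and a bond order of 1.21 for C3-C1. Within the acetate unit it has a bond order of 1.38 for C7-O5 and a bond order of 1.56 for C7-O8. At O5 the saddle point shows a bond order of 0.23 for O5-H1. The acetic acid product has O5-H1 of length 0.98 Å at the product end, and the saddle point has O5-H1 at 1.49 Å at the transition state. The forecast of 1.30 Å for O5-H1 was 0.19 Å too short. The bond between C3 and the acetate comes now, with a bond order of 0.04 for O8-C3. Its length stands at O8-C3 at 1.47 Å at the path's start and O8-C3 at 2.53 Å in the transition state. On this distance, the forecast of 2.20 Å for O8-C3 was 0.33 Å too short. The thermal terms come from the uncorrected potential.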